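The reaction as drawn is `N#CC[N:2]=[N+:6]=[N-:9].CCOC(=O)[CH:3]=[C:1](C)C>>CCOC(=O)[C@H:3]1[N:2](CC#N)[N:6]=[N:9][C:1]1(C)C`. N2, the azide nitrogen at the far end from N9, carries the cyanomethyl group, and N6 stands between N2 and N9. C3 carries the ethyl ester group and one hydrogen, and C1 carries two methyl groups. The step drawn here, read from left to right, is a 1,3-dipolar cycloaddition of an azide to an alkene. Two bonds form, N2-C3 and N9-C1, and the product holds a five-membered ring made of N2, N6, N9, C1 and C3. C3-C1 drops to a single bond, and N2-N6 drops to a single bond.

The forecaster reasoned that N2 would prefer the carbon beta to the ester, so the drawn pairing should be the less favourable one. It expected the two methyl groups on C1 to hinder the approach and slow everything. The forecaster thought that the cyanomethyl group should lower the highest occupied orbital of the azide and make it a poorer nucleophile. The forecaster concluded that these effects would push the barrier up. The forecaster argued that two new sigma bonds in place of pi bonding should make the step strongly exothermic. It reasoned that eclipsing among the ester, the methyl groups and the ring nitrogens would give some of that back. It expected the lost conjugation of the ester with the alkene to do the same and the step to release less energy on balance.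

The energies now need a common footing: unless the sentence names something else, read every energy as electronic energy at ωB97M-V/def2-TZVP on geometries from B3LYP-D3(BJ)/def2-SVP in the gas phase and every barrier as measured from the separated molecules. The climb to the transition state comes to a 19.9 kcal/mol barrier above the separated molecules, in electronic energy at ωB97M-V/def2-TZVP//B3LYP-D3(BJ)/def2-SVP in the gas phase. Concerning the climb itself, the blind forecast of 25.0 kcal/mol for the barrier in electronic energy above the separated molecules at ωB97M-V/def2-TZVP//B3LYP-D3(BJ)/def2-SVP in the gas phase was 5.1 kcal/mol too high. Next comes a 21.1 kcal/mol barrier above the separated molecules, in electronic energy with zero-point energy at ωB97M-V/def2-TZVP//B3LYP-D3(BJ)/def2-SVP in the gas phase. The heat taken up at constant pressure in passing from the starting molecules to the transition state is the quantity to place after that. For this step the calculation gives a 20.5 kcal/mol barrier above the separated molecules, in enthalpy at ωB97M-V/def2-TZVP//B3LYP-D3(BJ)/def2-SVP in the gas phase. The free-energy value stands at a 34.5 kcal/mol barrier above the separated molecules, in free energy (harmonic, 1 atm) at ωB97M-V/def2-TZVP//B3LYP-D3(BJ)/def2-SVP in the gas phase. Treating the low modes after Grimme yields a 35.3 kcal/mol barrier above the separated molecules, in free energy (low modes after Grimme, 1 atm) at ωB97M-V/def2-TZVP//B3LYP-D3(BJ)/def2-SVP in the gas phase. Moving the standard state yields a 32.7 kcal/mol barrier above the separated molecules, in free energy (harmonic, 1 M) at ωB97M-V/def2-TZVP//B3LYP-D3(BJ)/def2-SVP in the gas phase, and the low modes after Grimme in that state yield a 33.4 kcal/mol barrier above the separated molecules, in free energy (low modes after Grimme, 1 M) at ωB97M-V/def2-TZVP//B3LYP-D3(BJ)/def2-SVP in the gas phase.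

A barrier also depends on where the count begins. The two partners form a complex at the reactant end of the path, and from that minimum the climb comes out as a 27.2 kcal/mol barrier above the complex of the two partners, in electronic energy at ωB97M-V/def2-TZVP//B3LYP-D3(BJ)/def2-SVP in the gas phase. In free energy the same zero yields a 30.6 kcal/mol barrier above the complex of the two partners, in free energy (harmonic, 1 M) at ωB97M-V/def2-TZVP//B3LYP-D3(BJ)/def2-SVP in the gas phase. Counted from the complex of the two partners the barrier in electronic energy at B3LYP-D3(BJ)/def2-SVP in the gas phase is 10.2 kcal/mol higher than counted from the separated molecules. The depth of the complex is no sharp number here: in a double-zeta basis close partners borrow each other's basis functions, and that lowers both the complex and the transition state by a few kcal/mol against the separated molecules.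

The path closes with a reaction energy that comes to -25.0 kcal/mol between the minima at the two ends of the path, in electronic energy at ωB97M-V/def2-TZVP//B3LYP-D3(BJ)/def2-SVP in the gas phase. The same path carries a reaction energy that comes to -18.2 kcal/mol between the minima at the two ends of the path, in electronic energy at B3LYP-D3(BJ)/def2-SVP in the gas phase. The separate molecules show a reaction energy that comes to -33.8 kcal/mol between the separate, relaxed molecules of the two sides, in electronic energy at ωB97M-V/def2-TZVP//B3LYP-D3(BJ)/def2-SVP in the gas phase. The blind forecast of -22.0 kcal/mol for the reaction energy in electronic energy between the separate, relaxed molecules of the two sides at ωB97M-V/def2-TZVP//B3LYP-D3(BJ)/def2-SVP in the gas phase was 11.8 kcal/mol too high.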